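How far along its path does the saddle point of this step lie, and does this step go with others of its kind?

Start with the bonds that have to be made and broken, and read them off the reaction as drawn: `[CH:2]#[N+:3][NH-:7].C1CC([CH:1]=[CH2:5])C1>>C1CC([C@@H:1]2[CH:2]=[N:3][NH:7][CH2:5]2)C1`. Two new bonds have to be made, C2-C1 and N7-C5, and no bond has to be broken outright. C2-N3 drops to a double bond, and C1-C5 drops to a single bond. As drawn, from left to right, this step is a 1,3-dipolar cycloaddition of a nitrile imine to an alkene.

Take the partners one at a time. The nitrile imine is `[CH:2]#[N+:3][NH-:7]`, and its reacting atoms are C2, N3 and N7, in a row. C2 carries one hydrogen and is joined to N3 by a triple bond. N3 carries the positive formal charge and has no hydrogen. N7 carries the negative formal charge and one hydrogen. Those two hydrogens are all that this partner bears: no other group sits on C2 or on N7.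

The alkene is `C1CC([CH:1]=[CH2:5])C1`. Its double bond runs between C1 and C5. C5 is a methylene end with two hydrogens. C1 carries one hydrogen and a cyclobutyl group, a saturated ring of four carbons joined to C1 through one of its ring carbons. That group stands right on a reacting atom, and its own four carbons appear unchanged in the product.

Now read the product, `C1CC([C@@H:1]2[CH:2]=[N:3][NH:7][CH2:5]2)C1`. C2 is bonded to C1, the carbon that bears the cyclobutyl group, and N7 is bonded to C5, the methylene end. A ring closes through C1, C2, N3, N7 and C5. In that ring C2 still has its hydrogen and stands in a double bond to N3. N7 still has its hydrogen, and C5 has its two. C1 has its hydrogen and its cyclobutyl group, and it is drawn as a stereocentre. The product as drawn carries no formal charges. At the saddle point the reacting atoms form a ring of five atoms.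

How far a bond has come means the share that it has made of its change in Wiberg bond order between the path's two ends; energies are electronic, at B3LYP-D3(BJ)/def2-SVP, in the gas phase, counted from the complex of the two partners. 10.4 kcal/mol is the barrier, -56.8 kcal/mol the reaction energy. At the saddle point C2-C1 measures 2.31 Å (bond order 0.26) and N7-C5 measures 2.41 Å (bond order 0.23). On the mean the two forming bonds have come 25% of their way at the saddle point; the 273 steps of its class computed alike show a median of 23%, eight of ten between 19% and 26%: this step lies at the upper edge of that span, within a point of its end. Cut in two at their median reaction energy, -56.0 kcal/mol, these steps part so: the more downhill half has its saddle points at a median of 22%, the other half at 25%: in this class the bonds have come less far at the saddle points of the more downhill steps; this step is of the more downhill half. Three classes, computed alike and ordered by their median reaction energies, each with that median and, behind it, the median of how far the bonds have come at its saddle points: this step's class, 273 steps: -56.0 kcal/mol, 23%; a 1,3-dipolar cycloaddition of an azimine to an alkene, 45 steps: -26.9 kcal/mol, 39%; a cheletropic loss of sulfur dioxide from a 3-sulfolene to a diene, 408 steps: +1.1 kcal/mol, 54%. A next step of this step's class has 4 points to allow for around the class's median: eight of ten or more of its steps keep within that; less far the more downhill that next step is. At the more reliable ωB97M-V/def2-TZVP the median reaction energy for the cheletropic loss of sulfur dioxide from a 3-sulfolene to a diene would be about +14 kcal/mol in place of +1.1 kcal/mol.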